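`CC[N+:4](=[CH2:8])[O-:7].C[C:2]#[C:5]C1OCCO1`

C8-C2 and O7-C5 are the two new bonds you have to make in this reaction: `CC[N+:4](=[CH2:8])[O-:7].C[C:2]#[C:5]C1OCCO1>>CC[N:4]1[CH2:8][C:2](C)=[C:5](C2OCCO2)[O:7]1`. The step drawn here, read from left to right, is a 1,3-dipolar cycloaddition of a nitrone to an alkyne. What are you looking at on the left? One molecule, `[CH2:8]=[N+:4]([O-:7])CC`, has a formal positive charge on N4, which also carries an ethyl group. N4 has a double bond to the methylene carbon C8 and a single bond to O7, and O7 has the formal negative charge. The other molecule, `C[C:2]#[C:5]C1OCCO1`, is an alkyne with its triple bond between C2 and C5. C2 bears a methyl group; C5 bears a dioxolane ring, joined through the ring carbon that stands between the two ring oxygens. Which end meets which? As drawn, the methylene carbon C8 bonds to C2, the carbon with the methyl group, and O7 bonds to C5, the carbon with the dioxolane ring. C8-N4 drops to a single bond, and C2-C5 drops to a double bond. What do you get on the right? A new ring of five atoms, N4, C8, C2, C5 and O7, with both formal charges gone. Counted from the complex of the two partners: electronic energies, gas phase, geometries from B3LYP-D3(BJ)/def2-SVP throughout. At B3LYP/def2-SVP this step's barrier is 18.3 kcal/mol, at B3LYP-D3(BJ)/def2-SVP 15.1 kcal/mol: a move by -3.2 kcal/mol. In its class the 55 steps computed alike have a median move of -1.9 kcal/mol; eight of ten are found in the span from -3.0 kcal/mol to -0.6 kcal/mol: this step lies under the lower end of that span. Take the barrier at B3LYP/def2-SVP of a next step computed alike and add the median of its class; the barrier at B3LYP-D3(BJ)/def2-SVP should lie within 1.3 kcal/mol of that: in the class itself that held for eight of ten or more of the steps. Taken as it is, this step's barrier at B3LYP/def2-SVP misses the one at B3LYP-D3(BJ)/def2-SVP by 3.2 kcal/mol; with the median added the sum reads 16.4 kcal/mol and misses by 1.3 kcal/mol: within the allowance; the allowance is the greater distance from the median to an end of the span, so a step past the end nearer the median may still lie within it. This step is one of the 55 steps counted.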